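First thought of the forecaster on seeing `NO[CH:6]([OH:7])[N:9]=[O:8]` next to `NO[C:6](=[O:7])[NH:9][OH:8]`: it thought of an internal shift of two hydrogens. The forecaster pictured H6 bridging two directly bonded atoms in a tight arrangement. It pictured H7 reaching the nitroso oxygen through a roomier cyclic arrangement.

What I can read off the drawings myself. The labelled step is `NO[CH:6]([OH:7])[N:9]=[O:8]>>NO[C:6](=[O:7])[NH:9][OH:8]`. In the reactant C6 carries H6, the hydroxyl group with O7 and H7, the aminooxy group and the nitroso nitrogen N9. Between the two drawings C6-H6 breaks and N9-H6 forms. Likewise O7-H7 breaks and O8-H7 forms. The carbon-oxygen bond C6-O7 rises to a double bond, and N9-O8 drops to a single bond. The reacting atoms form a ring of six at the saddle point.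

Now the forecaster's reasoning toward the barrier. The forecaster reasoned that the H6 shift would carry the main cost, since a hydrogen between bonded neighbours should have to sit in a cramped bridging position. It reasoned that cleaving a bond from carbon to hydrogen should be expensive even with two oxygen substituents on that carbon. The H7 shift was expected to be much cheaper. The forecaster argued that this shift would help by building carbonyl character at C6, which should push electron density toward N9. The barrier was therefore expected to stay below what a lone shift of this kind would cost.

On geometry, the forecaster expected H6 to bridge C6 and N9 almost symmetrically. It thought that the easier H7 shift would be somewhat further advanced. The forecaster judged that the step should be strongly downhill, and it expected the demands of the bridging hydrogen to keep the transition state central all the same.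

Now the calculation, geometry before energies. The saddle point shows lengths of 1.25 Å for C6-H6 and 1.44 Å for O7-H7 and 1.60 Å for N9-H6 and 1.10 Å for O8-H7 at the transition state. The H6 bridge is thus less symmetric than the forecaster expected, with H6 closer to C6 than to N9. A note on definitions before going on: the charges are IAO charges and the bond orders are of Wiberg's kind, in the IAO basis, at B3LYP-D3(BJ)/def2-SVP on the data set's geometries. For the two bonds to H6 the calculation gives a C6-H6 bond order of 0.55 at the transition state and an N9-H6 bond order of 0.27. For the two bonds to H7 it gives an O7-H7 bond order of 0.27 and an O8-H7 bond order of 0.58. The two heavy-atom bonds of the ring show a C6-O7 bond order of 1.37 and an N9-O8 bond order of 1.44. On how far each bond to H6 has changed: C6-H6 stands at 39% of its change in bond order, and N9-H6 stands at 31% of its change in bond order. On the H7 pair: O8-H7 and O7-H7 are about equally far along at the transition state. Comparing the two new bonds: at the transition state, O8-H7 is further along than N9-H6. As an average over the ring: the four forming and breaking bonds have made 53% of their change in bond order on average at the transition state. The charges on the two hydrogens come out as H6 with a charge of 0.14 e and H7 with a charge of 0.33 e.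

Energies next, with the convention up front: energies are given in electronic energy at B3LYP-D3/TZVP in the gas phase, unless something else is named, and a barrier is counted from the reactant as the data set optimised it on its own. Bond orders and charges are ours, at B3LYP-D3(BJ)/def2-SVP on the geometries of the RGD1 data set; the energies are that set's own, at B3LYP-D3/TZVP; the set assigned the saddle point to this reaction with a trained classifier, and it reports no path followed from it at a DFT level. The data set lists this step in the opposite direction: the side told here as the reactant is the one that it lists as the product, and the barrier told here is counted from the data set's own energies of the saddle point and of that side. The calculation gives a barrier in electronic energy at B3LYP-D3/TZVP in the gas phase (above the reactant as the data set optimised it on its own) that comes to 42.4 kcal/mol. For the balance between the two sides it gives a reaction energy in electronic energy at B3LYP-D3/TZVP in the gas phase (between the molecules of the two sides, each as the data set optimised it on its own) that comes to -33.0 kcal/mol. For the way back it gives a reverse barrier in electronic energy at B3LYP-D3/TZVP in the gas phase (above the product as the data set optimised it on its own) that comes to 75.4 kcal/mol.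

Verdicts, item by item, for my own calibration. On the barrier: the blind forecast of 42.0 kcal/mol for the barrier in electronic energy at B3LYP-D3/TZVP in the gas phase (above the reactant as the data set optimised it on its own) was 0.4 kcal/mol too low, which counts as a hit. On the new bond to nitrogen: the blind forecast of 1.35 Å for N9-H6 at the transition state was 0.25 Å too short. On the new bond to oxygen: the forecast of 1.25 Å for O8-H7 was 0.15 Å too long, which counts as a hit. On the position of the saddle point: the blind forecast that the transition state would be central holds: the saddle point is central.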